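`[Rh+:3]<-1<-2<-3<-4([N:4](OC)C(c5[cH:5]c(n[nH]5)-c5c(c[nH]c5)-c5ccccc5)=O)([O:2]C(C)=[O:1])<-[c]5([c-]4(C)[c]3([c]2([c]51C)C)C)C`

My organic partner is a methoxy amide, held on Rh3 through N4, with a pyrazole on its carbonyl carbon. `[Rh+:3]<-1<-2<-3<-4([N:4](OC)C(c5[cH:5]c(n[nH]5)-c5c(c[nH]c5)-c5ccccc5)=O)([O:2]C(C)=[O:1])<-[c]5([c-]4(C)[c]3([c]2([c]51C)C)C)C>>[Rh+:3]<-1<-2<-3<-45([c:5]6c(n[nH]c6C([N:4]5OC)=O)-c5c(-c6ccccc6)c[nH]c5)(<-[c-]5([c]4([c]3([c]2(C)[c]51C)C)C)C)<-[O:2]=C([OH:1])C` C5 is the next pyrazole carbon along, and it carries H5. On its other side sits a pyrrole with a phenyl group. The step is a carbon-hydrogen cleavage at rhodium in which a bound carboxylate takes the hydrogen. In the starting complex Rh3 carries pentamethylcyclopentadienyl and acetate. The structures and energies were computed with the neural network potential OrbMol v2. O2 holds the acetate on the metal, and O1 hangs free. The charges drawn on the metal and on its ring cancel, and the complex is neutral. At the start C5 touches Rh3, although the drawing gives no bond. By the drawing, Rh3-C5 and H5-O1 form, and C5-H5 breaks. This is a single step of the cycle, from a complex taken as already formed. Opening the carboxylate chelate comes before this step and is not in the barrier.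

The forecaster had the kind of step, the drawing and a short note on the start, and no number. It reasoned that the electron-rich methylated ring kept the metal soft, and that the amide on N4 already held C5 leaning toward Rh3, so much of the cost of approach was paid and a moderate barrier remained. It saw acetate held through O2, with O1 free to swing toward H5 in one concerted, base-assisted proton transfer through a compact ring. The electron-rich pyrazole could donate to the metal as the proton left, which pointed to an early-to-central saddle point, while the methoxy group on N4 kept the metal electrophilic and the pyrrole beside C5 could twist away at little penalty. It mistakenly took the bond from rhodium to the acetate oxygen to be lost, though the drawing keeps it as a dative bond; this loss, it judged, was only partly repaid by the growing Rh3-C5 bond, and that set the barrier. For the end, on the same premise, it traded a strong metal-carboxylate bond and a strong aromatic carbon-hydrogen bond for a metal-carbon bond and an acid oxygen-hydrogen bond, and judged the step almost thermoneutral, perhaps a little uphill. At the saddle point it pictured Rh3-C5 almost formed and C5-H5 clearly stretched, with the proton about midway to O1.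

Now the numbers. OrbMol v2 imitates ωB97M-V/def2-TZVPD; a small network taught at this level on similar steps corrected its electronic energies. Zero-point energy is left out of the electronic energies, while a hydrogen moves in this step. The measure is gas-phase electronic energy, from the starting form. I find a saddle point 14.3 kcal/mol above the start. A single initial conformer underlies the barrier. The guess of 15.0 kcal/mol for the barrier ended up 0.7 kcal/mol too high. The end lies 7.4 kcal/mol above the start. The guess of 1.0 kcal/mol for the end minus the start came out 6.4 kcal/mol too low.

I turn to the geometry. Rh3-C5 stands at 2.18 Å at the transition state, against 2.43 Å before the step and 2.05 Å after the step. For Rh3-C5 at the transition state the forecast stood at 2.22 Å, 0.04 Å too long. C5-H5 runs from 1.08 Å before the step to 1.38 Å at the saddle point. For C5-H5 at the transition state the guess was 1.36 Å, 0.02 Å too short. H5-O1 runs from 1.25 Å at the transition state to 0.99 Å after the step. At the saddle point Rh3-O2 measures 2.13 Å; it is 2.09 Å before the step and 2.20 Å after the step. At the saddle point the angle C5-H5-O1 comes to 172°. At the saddle point the angle N4-Rh3-C5 is 78°, after the step 77°. The angle O2-Rh3-C5 is 98° at the transition state.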